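In `C/[CH:3]=[CH:5]/CC#N.CC(C)[C:1](=[O:10])[O:9][OH:4]>>C[C@@H:3]1[C@@H:5](CC#N)[O:4]1.CC(C)[C:1]([OH:10])=[O:9]` the bonds to be made are C3-O4, C5-O4 and H4-O10, and the bonds to be broken are O4-H4 and O4-O9. The step drawn here, read from left to right, is an epoxidation of an alkene by a peracid (the Prilezhaev reaction).

Read the drawing atom by atom. O4 starts out bonded to O9 and to H4, and it ends up bonded to C3 and to C5. H4 moves over to O10. In the same step C3-C5 drops to a single bond, C1-O10 drops to a single bond and O9-C1 rises to a double bond. The alkene `C/C=C/CC#N` becomes `C[C@H]1O[C@@H]1CC#N`, a molecule with a three-membered ring. The peracid `CC(C)C(=O)OO` leaves as the acid `CC(C)C(=O)O`.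

Three questions stay open. How high is the saddle point of this step? From which starting point is its height counted? What becomes of that height when the same structures are treated at other levels?

Take the height first. The level is ωB97M-V/def2-TZVP//B3LYP-D3(BJ)/def2-SVP in the gas phase, the energies are given in electronic energy and a barrier is counted from the separated molecules, unless something else is named. For the saddle point of this step the calculation finds a barrier that comes to 24.3 kcal/mol in electronic energy above the separated molecules at ωB97M-V/def2-TZVP//B3LYP-D3(BJ)/def2-SVP in the gas phase.

Now the starting point. The separated molecules are one choice. The complex of the two partners, the minimum at the reactant end of the path, is another. What is the height above that complex? The same saddle point has a barrier that comes to 28.3 kcal/mol in electronic energy above the complex of the two partners at ωB97M-V/def2-TZVP//B3LYP-D3(BJ)/def2-SVP in the gas phase.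

How far apart do the two starting points lie at the level of the geometries? Counted from the complex of the two partners the barrier in electronic energy at B3LYP-D3(BJ)/def2-SVP in the gas phase is 6.4 kcal/mol higher than counted from the separated molecules. The depth of the complex is no sharp number here: in a double-zeta basis close partners borrow each other's basis functions, and that lowers both the complex and the transition state by a few kcal/mol against the separated molecules.

That leaves the third question. What height does each level give? Keeping the structures of the saddle point and of the minima on both sides as B3LYP-D3(BJ)/def2-SVP gave them, the barrier in electronic energy above the separated molecules in the gas phase is 12.4 kcal/mol at B3LYP-D3(BJ)/def2-SVP, 14.2 kcal/mol at B3LYP-D3(BJ)/def2-TZVP, 26.1 kcal/mol at M06-2X/6-311+G(d,p), 28.5 kcal/mol at M06-2X/def2-TZVP and 24.3 kcal/mol at ωB97M-V/def2-TZVP.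

How far does each stand from the level that produced the geometries? In the first case, with B3LYP-D3(BJ)/def2-SVP as the reference, B3LYP-D3(BJ)/def2-TZVP//B3LYP-D3(BJ)/def2-SVP gives a barrier, counted from the separated molecules, that is 1.8 kcal/mol higher, in electronic energy in the gas phase. Next, with B3LYP-D3(BJ)/def2-SVP as the reference, M06-2X/6-311+G(d,p)//B3LYP-D3(BJ)/def2-SVP gives a barrier, counted from the separated molecules, that is 13.7 kcal/mol higher, in electronic energy in the gas phase. And last, with B3LYP-D3(BJ)/def2-SVP as the reference, M06-2X/def2-TZVP//B3LYP-D3(BJ)/def2-SVP gives a barrier, counted from the separated molecules, that is 16.1 kcal/mol higher, in electronic energy in the gas phase.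

Where does the step lead, once O4 has closed the ring and the former H4 is bonded to O10? The step carries a -56.3 kcal/mol reaction energy in electronic energy between the minima at the two ends of the path at ωB97M-V/def2-TZVP//B3LYP-D3(BJ)/def2-SVP in the gas phase. The path shows a -56.3 kcal/mol reaction energy in electronic energy between the minima at the two ends of the path at B3LYP-D3(BJ)/def2-SVP in the gas phase.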